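The bonds to be made and broken are read off the labelled atoms of `[CH:4]#[N+:7][CH2-:1].COB(OC)/[CH:6]=[CH:8]/C>>COB(OC)[C@@H:6]1[CH2:1][N:7]=[CH:4][C@H:8]1C`: C4-C8 and C1-C6 are the new bonds, C8-C6 drops to a single bond, and no bond breaks as drawn. The step drawn here, read from left to right, is a 1,3-dipolar cycloaddition of a nitrile ylide to an alkene.

The nitrile ylide `[CH:4]#[N+:7][CH2-:1]` is a chain of three heavy atoms. C4 is a terminal carbon with one hydrogen, joined by a triple bond to N7. N7 carries the formal positive charge and is joined by a single bond to C1. C1 is a methylene end with the formal negative charge. The two carbon atoms of the ylide bear hydrogen and no other substituent. The alkene `COB(OC)/[CH:6]=[CH:8]/C` has its double bond between C6 and C8. C6 carries one hydrogen and a dimethoxyboryl group, attached through boron, and each of the two oxygen atoms of that group holds a methyl group. C8 carries one hydrogen and a methyl group. The dimethoxyboryl and methyl groups are drawn trans across C8-C6.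

The new bonds join the two ends of the ylide to the two ends of the alkene. C4, the carbon with one hydrogen, bonds to C8, the carbon with the methyl group. C1, the methylene end, bonds to C6, the carbon with the dimethoxyboryl group. Both new bonds form in the same step.

The product `COB(OC)[C@@H:6]1[CH2:1][N:7]=[CH:4][C@H:8]1C` holds a five-membered ring of four carbon atoms and one nitrogen atom. Going round that ring from N7, C1 is a methylene group between N7 and C6. C6 keeps the dimethoxyboryl group and C8 keeps the methyl group, and these two groups stand on neighbouring ring atoms. C4 keeps its one hydrogen and is joined to C8 and, by a double bond, to N7. The carbon-nitrogen triple bond of the ylide thus appears in the product as a double bond, and the formal charges on N7 and C1 are gone. C6 and C8 are stereocentres in the product, each drawn with a defined configuration.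

Counted from the complex of the two partners, the energies are electronic, at B3LYP-D3(BJ)/def2-SVP in the gas phase; how far a bond has come is measured by the share made of its change in Wiberg bond order from end to end of the path. The step has a barrier of 6.2 kcal/mol and a reaction energy of -61.4 kcal/mol. The saddle point in numbers: C4-C8 2.31 Å (bond order 0.27) and C1-C6 2.67 Å (bond order 0.17). There the two forming bonds have come 22% of their way on the mean; in its class, 166 steps computed alike, the median is 23% and eight of ten lie between 17% and 27%: this step lies inside that span. Halved at the median of their reaction energies, -61.9 kcal/mol, these steps show a median of 22% at the saddle points of the more downhill half and of 24% in the other half: in this class the bonds have come less far at the saddle points of the more downhill steps; this step is of the less downhill half. Over 87 classes computed alike the classes' saddle points lie at a median of 27% in the most downhill third of the classes, by their median reaction energies (-107.9 kcal/mol to -31.5 kcal/mol), of 39% in the middle third and of 51% in the third at the uphill end (-9.5 kcal/mol to +39.7 kcal/mol); this step's class, at -61.9 kcal/mol, stands in the first third; for related steps textbooks know this direction, the more downhill the earlier the saddle point, as the Hammond postulate. For steps of this kind the more reliable ωB97M-V/def2-TZVP puts the reaction energy about 8 kcal/mol lower than B3LYP-D3(BJ)/def2-SVP does, which would make it about -69 kcal/mol for this step. At ωB97M-V/def2-TZVP the median reaction energy for this step's class would be about -70 kcal/mol in place of -61.9 kcal/mol.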